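One group on an alkyne carbon, methoxy or methyl: how much of the barrier to closing a ring on a ketene hangs on that group? The two reactions share the partner `[O:10]=[C:9]=[CH:7][C:6](=[O:4])c1c(F)c(F)c(F)c(F)c1F`. Read along its chain: a pentafluorophenyl ring on C6, C6 carrying the carbonyl oxygen O4, then C7, then C9 with O10 on it. The other partner is a terminal alkyne, `[CH:1]#[C:8]OC` in one reaction and `[CH:1]#[C:8]C` in the other, with C1 as the end bearing hydrogen and C8 as the end that carries the group. The whole change for the methoxy member is `Fc1c(F)c(F)c([C:6]([CH:7]=[C:9]=[O:10])=[O:4])c(F)c1F.CO[C:8]#[CH:1]>>CO[c:8]1[o:4][c:6](-c2c(F)c(F)c(F)c(F)c2F)[cH:7][c:9](=[O:10])[cH:1]1`. Two bonds form, O4-C8 and C9-C1. The product `CO[c:8]1[cH:1][c:9](=[O:10])[cH:7][c:6](-c2c(F)c(F)c(F)c(F)c2F)[o:4]1` has a six-membered ring holding one oxygen. The group that varies stands directly on C8, and C8 is an atom that gains a bond. How high is the barrier with each group? Does the new bond at C8 keep pace with the one at C1, or do the two part ways? Where does charge gather on the alkyne carbons?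

Some ground rules for the energies: barriers are counted from the separated molecules; unless something else is named they are given in electronic energy, in the gas phase, at ωB97M-V/def2-TZVP//B3LYP-D3(BJ)/def2-SVP. In the calculation, going from the methoxy member to the methyl member raises the barrier in electronic energy above the separated molecules at ωB97M-V/def2-TZVP//B3LYP-D3(BJ)/def2-SVP in the gas phase by 10.5 kcal/mol, from 7.7 kcal/mol to 18.2 kcal/mol.

Now the saddle point of each reaction, bond by bond. The bond orders are of Wiberg's kind, in the IAO basis and the charges are IAO charges, at B3LYP-D3(BJ)/def2-SVP. The transition state is early in both members. The group sits on C8, and the bond to ask about is O4-C8, set against its partner C9-C1. Which of the two has come further in each member? C9-C1 is further along than O4-C8 at the transition state of the methoxy member, and C9-C1 is further along than O4-C8 at the transition state of the methyl member. How much of the bond making has happened by then? The mean share of their change in bond order that the two forming bonds have made at the transition state of the methyl member, 24%, is larger than that at the transition state of the methoxy member, 13%. And how evenly do the two forming bonds share the work? The synchronicity at the transition state of the methoxy member, 0.13, is smaller than that at the transition state of the methyl member, 0.41.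

Next, the atoms of the new bond at the group. The charge on C8 at the transition state of the methoxy member, 0.27 e, is more positive than that at the transition state of the methyl member, 0.16 e. Across that bond, the charge on O4 at the transition state of the methoxy member, -0.47 e, and that at the transition state of the methyl member, -0.46 e, are about the same. The other new bond joins a ketene carbon: the two structures have C9 with a charge of 0.45 e at the transition state of the methoxy member, set beside C9 with a charge of 0.43 e at the transition state of the methyl member.

Where does the step end? The reaction energy in electronic energy between the separate, relaxed molecules of the two sides at ωB97M-V/def2-TZVP//B3LYP-D3(BJ)/def2-SVP in the gas phase for the methyl member, -58.5 kcal/mol, is higher than that for the methoxy member, -71.3 kcal/mol. One more barrier comparison: the barrier in electronic energy above the separated molecules at B3LYP-D3(BJ)/def2-SVP in the gas phase for the methoxy member, 1.2 kcal/mol, is lower than that for the methyl member, 10.9 kcal/mol.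

That leaves C1, the alkyne end without the group. The charge on C1 at the transition state of the methyl member, -0.25 e, is more positive than that at the transition state of the methoxy member, -0.33 e. Does the charge on C1 go along with the barrier in this pair? In this pair the lower barrier in electronic energy above the separated molecules at ωB97M-V/def2-TZVP//B3LYP-D3(BJ)/def2-SVP in the gas phase goes with the more negative charge on C1 at the transition state.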